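What happens to this molecule along the reaction path, and how high is the barrier?

Take the structures as drawn: `C/[N:2]=[CH:4]/[CH:8]=[C:1](/c1ccc(Cl)cc1)[CH3:6]>>C[NH:2]/[CH:4]=[CH:8]\[C:1](c1ccc(Cl)cc1)=[CH2:6]`. N2 carries a methyl group and is double-bonded to C4. C4 bears one hydrogen and is joined to C8, and C8 is double-bonded to C1. C1 carries the chlorophenyl group and also C6, a methyl group, and H6 is one of the hydrogens of that methyl group. Read across the arrow: H6-N2 forms and H6-C6 breaks. C6-C1 rises to a double bond, C1-C8 drops to a single bond, C8-C4 rises to a double bond, and C4-N2 drops to a single bond.

The step drawn here, read from left to right, is a [1,5] sigmatropic shift of hydrogen from a methyl group, cis to the imine carbon and facing the lone pair of nitrogen, to the nitrogen of a 1-azadiene, giving a dienamine.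

From the structures alone, one would expect H6 to cross from C6 to N2 in a single cyclic event, in one stage through one transition state. The forecaster reasoned that the two bonds to H6 would change together, with H6 roughly midway between C6 and N2. The forecaster judged the overall change to be close to thermoneutral, and it reasoned that the transition state should therefore sit near the middle of the path. The forecaster argued that nitrogen as the accepting end should ease the shift, and it expected the loss of a carbon-hydrogen bond and the twisting of the chain to push the barrier the other way.

Now we can turn to the calculation. The setting, unless another is named: electronic energy, B3LYP-D3(BJ)/def2-SVP, the gas phase, with a barrier measured from the minimum at the reactant end of the path. Throughout, by bond order is meant the Wiberg bond order in the IAO basis, by charge the IAO charge.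

Follow the two bonds to H6, H6-N2 and H6-C6. Once 24% of the stretch of the path in which the bonds change lies behind, the electronic energy at B3LYP-D3(BJ)/def2-SVP in the gas phase has come to 15.7 kcal/mol above the minimum at the reactant end of the path; H6-N2 measures 1.62 Å (bond order 0.15), H6-C6 measures 1.14 Å (0.76).

Where does the transition state lie? The transition state comes at 43% of the stretch of the path in which the bonds change. The blind forecast that the transition state would be central holds: early or late is judged here by the bond orders: on average the two forming and breaking bonds have come 52% of their way at the transition state (early under 40%, late over 60%), which makes it central; the place on the way, in per cent of the stretch, is a second measure.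

And do H6-C6 and H6-N2 change together or one after the other? H6-C6 and H6-N2 are about equally far along at the transition state. H6-C6 is half changed at 42% of the stretch of the path in which the bonds change, and H6-N2 is half changed at 43% of that stretch. On the sequence, the blind forecast that the two bonds would change together along the path is left without a verdict here.

How high is the transition state? The calculation gives a barrier of 27.6 kcal/mol above the minimum at the reactant end of the path, in electronic energy at ωB97M-V/def2-TZVP//B3LYP-D3(BJ)/def2-SVP in the gas phase. Beside it stands a barrier of 24.3 kcal/mol above the minimum at the reactant end of the path, in electronic energy at B3LYP-D3(BJ)/def2-SVP in the gas phase. The blind forecast of 33.0 kcal/mol for the barrier in electronic energy above the minimum at the reactant end of the path at B3LYP-D3(BJ)/def2-SVP in the gas phase turned out 8.7 kcal/mol too high. As for the shape of the path, the blind forecast that the path would run in one stage holds: the path runs in one stage.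

Now look once more at H6-N2 and H6-C6. Once 77% of the stretch of the path in which the bonds change lies behind, the electronic energy at B3LYP-D3(BJ)/def2-SVP in the gas phase has come to 12.7 kcal/mol above the minimum at the reactant end of the path; H6-N2 measures 1.03 Å (bond order 0.80), H6-C6 measures 1.81 Å (0.09). The path goes on beyond the point at 77% of that stretch: the energy there is still 10.1 kcal/mol above the minimum at the product end of the path. The calculation arrives at a 2.6 kcal/mol reaction energy between the minima at the two ends of the path, in electronic energy at B3LYP-D3(BJ)/def2-SVP in the gas phase.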